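`C[B:7](C)[C@H:4]1[CH:5]=[CH:6][CH:9]=[C:3]1C1CC1>>C[B:7](C)[C@@H:5]1[CH:4]=[C:3](C2CC2)[CH:9]=[CH:6]1`

`C[B:7](C)[C@@H:4]1[CH:5]=[CH:6][CH:9]=[C:3]1C(F)F>>C[B:7](C)[C@H:5]1[CH:4]=[C:3](C(F)F)[CH:9]=[CH:6]1`

One class holds both reactions shown: taken from left to right as drawn, either one is a [1,5]-sigmatropic shift of a boryl group around a cyclopentadiene ring.

The cyclopropyl member carries a cyclopropyl group on C3 where the difluoromethyl member carries a difluoromethyl group, and that is the single change between the two structures. On the left-hand side of each reaction stands a cyclopentadiene whose ring carbon C4 holds a dimethylboryl group through its boron atom, B7. On the right-hand side stands an isomer with that dimethylboryl group on C5, the ring neighbour of C4 on the side away from C3. In both reactions B7-C5 forms and B7-C4 breaks. C4-C3 rises to a double bond, and C6-C9 rises to a double bond. C5-C6 drops to a single bond, and C9-C3 drops to a single bond. The changed group is bonded to C3, an end of two of these ring bonds and of neither bond to boron. On the left-hand side C3 is bonded directly to C4, so the group stands next to the carbon that holds boron. On the right-hand side C4 lies between C3 and C5, so the group stands one atom further off from the carbon that holds boron.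

Right-hand side less left-hand side, taken between the reactant and the product, each at its lowest located minimum: that is either member's reaction energy; the level B3LYP-D3(BJ)/def2-SVP and the gas phase are common to the four reaction energies; reaction energies are ranked with their signs, the more negative being the lower, and not ranked at 1.0 kcal/mol or less apart; structures are not part of the comparison: reactants and products are those of B3LYP-D3(BJ)/def2-SVP, and so are the harmonic frequencies; in the zero-point-corrected energy each molecule's electronic energy is raised by the zero-point energy of its harmonic vibrations.

In electronic energy, 1.1 kcal/mol is computed as the reaction energy of the cyclopropyl member, 3.0 kcal/mol as that of the difluoromethyl member, so that the cyclopropyl member lies 1.9 kcal/mol lower.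

The cyclopropyl member's reaction energy in the zero-point-corrected energy amounts to 1.1 kcal/mol, the difluoromethyl member's to 3.1 kcal/mol, so that the cyclopropyl member lies 2.0 kcal/mol lower.

The difference, the difluoromethyl member's reaction energy less the cyclopropyl member's, is itself a reaction energy: that of a formal exchange, the difluoromethyl member's reaction run forwards and the cyclopropyl member's run backwards.

The shifts from electronic energy to the zero-point-corrected energy are 0.0 kcal/mol (the cyclopropyl member) and +0.1 kcal/mol (the difluoromethyl member); the difference between the two changes by 0.1 kcal/mol, from +1.9 kcal/mol to +2.0 kcal/mol.

For this class the count runs over 65 pairs, which draw on 50 reactions: the median shift of a reaction energy is 0.1 kcal/mol in size, the median change of a difference 0.1 kcal/mol; eight in ten differences change by 0.3 kcal/mol or less; 47 pairs can be ranked in electronic energy, and in the zero-point-corrected energy the ranking is unchanged in 47, reversed in none and lost, as too close, in none; that count includes this pair.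

On a further pair from this class, carry the difference in electronic energy over unchanged; eight times out of ten the difference in the zero-point-corrected energy lies within 0.3 kcal/mol of that; the lower member stays the lower in 47 of 47 pairs that can be ranked; for a single reaction energy the median shift, 0.1 kcal/mol, is not above the 0.1 kcal/mol by which a difference changes; the counts compare one setting with the other and give no verdict on the harmonic treatment.

Held against that rule, this pair's difference changes by 0.1 kcal/mol, within the rule's 0.3 kcal/mol; the ranking is the same both times: the cyclopropyl member lies lower in electronic energy and in the zero-point-corrected energy.

How often such an estimate holds was counted on some computed cases of the class; for further cases it may hold less often.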